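Amino groups and a hydroxyl group sit right at the reacting atoms in `N/[CH:5]=[N:8]\O.C=[CH:7][NH2:9]>>C=[CH:7][N:8](O)[CH:5](N)[NH2:9]`.

Two carbon-nitrogen bonds form, a carbon-nitrogen bond breaks and a carbon-nitrogen double bond becomes a single bond: this pattern the step shares with the other members of its class, steps that start from two molecules, all from a public data set, all recomputed at one level. The class takes in which changing bonds share an atom and leaves out all else in a structure; in size the members go up to 10 non-hydrogen atoms.

One molecule, `N/[CH:5]=[N:8]\O`, is a short open chain: C5 carries one hydrogen and an amino group and is double-bonded to N8, and N8 carries a hydroxyl group. The other, `C=[CH:7][NH2:9]`, is a vinyl amine: C7 carries one hydrogen, is double-bonded to a methylene end and holds N9, the nitrogen of its amino group. C5 and N8 are the two ends of the double bond that reacts, and C7 and N9 are the two ends of the single bond that is lost. C5-N9 forms and N9-C7 breaks, so N9 changes carbon. N8-C7 forms, and C5-N8 drops to a single bond. At the saddle point C5, N8, C7 and N9 make up a ring of four atoms. In the product, `C=[CH:7][N:8](O)[CH:5](N)[NH2:9]`, C5 bears two amino groups and its hydrogen, and N8 bears three single bonds: to the hydroxyl oxygen, to C5 and to the vinyl carbon C7.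

In this class two molecules meet at the saddle point; level, geometries and harmonic frequencies: B3LYP-D3(BJ)/def2-SVP, gas phase; both barriers count from the separated molecules. No vibration is ever at rest; what all of them keep at absolute zero is the zero-point energy, and its change enters the barrier. In electronic energy the barrier is 57.9 kcal/mol, with zero-point energy 59.0 kcal/mol: this step's correction comes to +1.1 kcal/mol. +1.2 kcal/mol is the median correction over 102 of the class's steps, and +0.1 kcal/mol to +1.9 kcal/mol holds four in five of them; the step told here lies inside that range. Adding 1.2 kcal/mol to the electronic barrier of each of these steps gave the one with zero-point energy to within 1.1 kcal/mol in at least four cases in five: the margin to keep. 57.9 kcal/mol plus 1.2 kcal/mol makes 59.1 kcal/mol; computed: 59.0 kcal/mol; the gap, 0.1 kcal/mol, lies inside the margin.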